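Here is the step as drawn: `C[c:4]1o[c:7](N)[c:2](N)[c:6]1C>>C[C:4]12O[C:7]1(N)[C:2](N)=[C:6]2C`. The steps of one class all share one pattern of changing bonds between the same elements; in this step a carbon-carbon bond forms, an aromatic carbon-carbon bond becomes a double bond, two aromatic carbon-carbon bonds become single bonds and two aromatic carbon-oxygen bonds become single bonds; the members are steps that start from one molecule, taken from a public data set and computed anew. Membership goes by the changing bonds and by which of them share an atom, not by what else the molecule bears; the largest member has 10 non-hydrogen atoms.

One bond has to be made, C7-C4, and none has to be broken. C7-C2 drops to a single bond, C4-C6 drops to a single bond, and C2-C6 rises to a double bond. The starting material is a furan with a substituent on every ring carbon. The five-membered ring holds the oxygen between C4 and C7 and runs on from C7 through C2 and C6 back to C4. C4 carries a methyl group, C7 an amino group, C2 an amino group and C6 a methyl group. C4 and C7, the two atoms to be joined, are the two ring carbons bonded to the oxygen. Both sides hold the same atoms, so this is an isomerisation of one molecule. The product is a bicycle with C7-C4 as its shared edge: a three-membered ring of C4, C7 and the oxygen, and a four-membered ring of C4, C7, C2 and C6. C4 now bears the oxygen, a methyl group, C6 and C7, and C7 bears the oxygen, an amino group, C2 and C4. C2 and C6 are the alkene carbons, with an amino group on C2 and a methyl group on C6.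

Both barriers count from the minimum at the reactant end of the path, at B3LYP-D3(BJ)/def2-SVP in the gas phase, with geometries and harmonic frequencies of that level; in this class one molecule passes through the saddle point. Zero-point energy is what a molecule's vibrations keep at absolute zero; a barrier takes in its change from starting point to saddle point. For this step the calculation gives 88.1 kcal/mol in electronic energy and 85.2 kcal/mol with zero-point energy: its correction is -2.9 kcal/mol. Four in five of 57 counted steps of the class show a correction from -3.2 kcal/mol to -2.1 kcal/mol, median -2.8 kcal/mol; this step's correction lies inside that range. On a further step of the class take 2.8 kcal/mol off the electronic barrier and keep a margin of 0.7 kcal/mol: that held in at least four of five counted steps. Tried on this step: 88.1 kcal/mol with 2.8 kcal/mol taken off comes to 85.3 kcal/mol; the calculation gives 85.2 kcal/mol: 0.1 kcal/mol off, inside the margin.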